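Start with the groups at the reacting atoms, as the drawing gives them: `C[N:8]=[C:3]=[N:6]c1ccc([N+](=O)[O-])cc1.[O:4]=[CH:2][OH:5]>>C/[N:8]=[C:3](/[NH:6]c1ccc([N+](=O)[O-])cc1)[O:4][CH:2]=[O:5]`. As drawn, from left to right, this step is an addition of a carboxylic acid to a carbodiimide over a ring of six, giving the O-acylisourea. What sits on C3 in `C[N:8]=[C:3]=[N:6]c1ccc([N+](=O)[O-])cc1`? This central carbon carries no hydrogen and has two double bonds, one to N8 and one to N6. N8 bears a methyl group, and N6 bears a phenyl group with a nitro group para to N6. Neither nitrogen carries a hydrogen. And the other molecule? `[O:4]=[CH:2][OH:5]` is formic acid: C2 carries one hydrogen, a double bond to O4 and a single bond to O5, and O5 holds H5. Which bonds must change? Two bonds form and one breaks. H5 passes from O5 to N6, where O5-H5 breaks and N6-H5 forms. O4 attaches to C3, and C3-O4 is the new bond to the central carbon. N6-C3 drops to a single bond. At the acid carbon, O4-C2 drops to a single bond and C2-O5 rises to a double bond. What stands on the right of the arrow? In `C/[N:8]=[C:3](/[NH:6]c1ccc([N+](=O)[O-])cc1)[O:4][CH:2]=[O:5]`, O4 joins C3 to C2, O5 is the carbonyl oxygen of the formyl group, and N6 holds the former H5 beside its aryl group. As its zero a barrier has the separated molecules; nothing was optimised in a solvent model: the gas-phase geometries are kept, and the energy in such a model is computed on them as they are; all barriers rest on electronic energies from B3LYP-D3(BJ)/def2-SVP. From a conductor-like polarizable continuum model of acetonitrile to the SMD (solvation model based on density) continuum model of acetonitrile this step's barrier goes from 5.8 kcal/mol to 6.5 kcal/mol, a shift of +0.7 kcal/mol with the change of model. In the class as counted, 69 steps, the shift of the barrier has +0.8 kcal/mol as its median and +0.5 kcal/mol to +1.2 kcal/mol as the span of eight in ten; this step, itself not counted, lies within that span. With a further step of the class in view, its barrier in the conductor-like model of acetonitrile plus 0.8 kcal/mol stands for the one in the SMD model of acetonitrile; the margin on that is 0.4 kcal/mol (so far does the span reach from its median); no error of a continuum model is in that margin, only the spread of the shift. This step's barrier by the rule is 5.8 kcal/mol plus 0.8 kcal/mol, which is 6.6 kcal/mol, and the calculation in the SMD model of acetonitrile has 6.5 kcal/mol; the gap, 0.1 kcal/mol, lies inside the margin; the barrier in the conductor-like model of acetonitrile, left as it is, lies 0.7 kcal/mol from the value computed in the SMD model of acetonitrile. For steps of this kind the more reliable ωB97M-V/def2-TZVP puts the gas-phase barrier about 6 kcal/mol higher than B3LYP-D3(BJ)/def2-SVP does.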